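The forecaster reasoned at once from the four-membered lactone ring of the reaction as drawn: `CC(=O)OC[C@:8]1(c2ccccc2)[CH2:3][C:2](=O)[O:5]1>>CC(=O)OC[C:8](c1ccccc1)=[CH2:3].O=[C:2]=[O:5]`. As drawn, from left to right, this step is a loss of carbon dioxide from a beta-lactone ([2+2] cycloreversion to an alkene). The ring runs from C8 through C3 and C2 to O5 and back to C8. C8 carries a phenyl ring and an acetoxymethyl group, C3 is a plain methylene, and C2 is the carbonyl carbon. The drawing asks two ring bonds that lie opposite each other to break, C3-C2 and C8-O5. Of the two ring bonds that remain, C3-C8 rises to a double bond in the alkene and O5-C2 rises to a double bond in carbon dioxide. The product side holds two molecules: an alkene with the phenyl ring and the acetoxymethyl group on C8 and a terminal methylene at C3, and carbon dioxide built from C2, O5 and the carbonyl oxygen. The phenyl ring stays on C8 on both sides of the arrow, and none of the bonds in the acetoxymethyl arm changes.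

The forecaster reasoned that the two bonds need not break to the same degree at once and that the substituents would decide between them. The forecaster reasoned that positive charge building on C8 would spread into the phenyl ring as C8-O5 stretched. The forecaster argued that O5 would leave in a carboxylate-like fragment able to hold negative charge. It thought that C3 would gain little from early scission of its bond to C2 and that this bond would trail. The forecaster concluded that the carbon-oxygen bond would be the longer of the two stretched ring bonds at the saddle point. The forecaster judged that a concerted four-center fragmentation would be orbitally awkward in the bare ring. It expected the stabilization at C8 to lower the barrier for this substituted ring, and it judged the inductive penalty of the ester arm to be minor. The forecaster pictured both ring bonds as stretched yet unsevered at the saddle point. It expected a carbon dioxide fragment that would still be bent and a double bond between C3 and C8 that would be only partly formed. The forecaster concluded that the transition state would be central between reactant and products.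

The calculation starts from an optimised ring with a C3-C2 distance of 1.53 Å at the reactant end of the path and a C8-O5 distance of 1.48 Å. A saddle point with a single imaginary frequency of 697i cm-1 lies between this ring and the two products. For the carbon-carbon bond the optimised saddle point has a C3-C2 distance of 1.73 Å at the transition state. The forecast of 2.00 Å for C3-C2 is 0.27 Å longer than the calculated value. The carbon-oxygen bond shows a C8-O5 distance of 2.24 Å. The forecast of 2.15 Å for C8-O5 is 0.09 Å shorter than the calculated value and counts as a hit.

The motion that carries the molecule over the saddle point comes next. C3-C2 makes up 66% of the stretching of the two breaking bonds in the imaginary mode, and C8-O5 makes up 34% of the stretching of the two breaking bonds in the imaginary mode.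

The next question is how much bonding each ring bond keeps at the saddle point. Bond orders are Wiberg bond orders in the IAO basis and charges are IAO charges, at B3LYP-D3(BJ)/def2-SVP. The two ring bonds that break show C3-C2 with a bond order of 0.63 at the transition state and C8-O5 with a bond order of 0.15. The other two ring bonds show C3-C8 with a bond order of 1.20 and O5-C2 with a bond order of 1.48. C3-C2 stands at 33% of its change in bond order, and C8-O5 stands at 83% of its change in bond order. On average the two breaking bonds stand at 58% of their change in bond order. The blind forecast that the transition state would be central holds: the saddle point is central. The path has a single stage, and along the path C8-O5 changes before C3-C2. Between the two breaking bonds the calculation reports a synchronicity of 0.57 at the transition state.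

What remains is the energy of the step. For the energies, what follows is enthalpy at PBE0-D3(BJ)/def2-SVP on geometries from B3LYP-D3(BJ)/def2-SVP in the gas phase wherever nothing else is named, with each barrier counted from the reactant at its lowest located minimum. The step as a whole has a reaction energy in enthalpy between the separate, relaxed molecules of the two sides at PBE0-D3(BJ)/def2-SVP//B3LYP-D3(BJ)/def2-SVP in the gas phase that comes to -3.2 kcal/mol. In the calculation the lactone faces a 36.8 kcal/mol barrier in enthalpy above the reactant at its lowest located minimum at PBE0-D3(BJ)/def2-SVP//B3LYP-D3(BJ)/def2-SVP in the gas phase. The blind forecast of 36.0 kcal/mol for the barrier in enthalpy above the reactant at its lowest located minimum at PBE0-D3(BJ)/def2-SVP//B3LYP-D3(BJ)/def2-SVP in the gas phase lies 0.8 kcal/mol under the calculated value and counts as a hit. For steps of this kind the more reliable ωB97M-V/def2-TZVP puts the reaction energy about 6 kcal/mol lower than PBE0-D3(BJ)/def2-SVP does, which would make it about -9 kcal/mol in enthalpy for this step.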